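`C/[N:2]=[CH:3]/[C:5]([N+](=O)[O-])=[CH:1]\[O:4][C:6](C)=O>>C[N:2](/[CH:3]=[C:5](/[N+](=O)[O-])[CH:1]=[O:4])[C:6](C)=O`

`COC[C:5](/[CH:3]=[N:2]/C)=[CH:1]/[O:4][C:6](C)=O>>COC/[C:5](=[CH:3]/[N:2](C)[C:6](C)=O)[CH:1]=[O:4]`

The two reactions drawn here belong to one class: read from left to right, each is a 1,5-shift of an acyl group from oxygen to nitrogen.

The nitro member and the methoxymethyl member share one open chain of five atoms: N2, C3, C5, C1, O4. At one end, N2 carries a methyl group and is double-bonded to C3, an imine. At the other end, C5 is double-bonded to C1, and O4 on C1 carries an acetyl group through its carbonyl carbon C6, an enol acetate. The bond N2-C6 forms and O4-C6 breaks. Along the chain, N2-C3 drops to a single bond, C3-C5 rises to a double bond, C5-C1 drops to a single bond and C1-O4 rises to a double bond.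

The one group that differs stands on C5: a nitro group, bonded through its nitrogen, in the nitro member, and a methoxymethyl group, bonded through its methylene carbon, in the methoxymethyl member. C5 is the middle atom of the chain. It belongs to neither N2-C6 nor O4-C6, and it lies two bonds from N2 and two from O4.

Each product is an aldehyde at C1 and an acetamide at N2, whose nitrogen holds the methyl group, the acetyl group and C3. The group on C5 stays in place.

Both kinds of energy rest on the geometries computed at B3LYP-D3(BJ)/def2-SVP, and the harmonic frequencies are computed there too; both members' barriers are counted from the reactant at its lowest located minimum; a gap is called only where it is larger than 1.0 kcal/mol; the level B3LYP-D3(BJ)/def2-SVP and the gas phase hold for every barrier here; zero-point-corrected means that the zero-point energy of the harmonic vibrations is added to the electronic energy.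

The nitro member comes to a barrier of 5.0 kcal/mol in electronic energy, the methoxymethyl member to one of 12.3 kcal/mol: the two lie 7.3 kcal/mol apart, and the nitro member has the lower barrier.

The nitro member's barrier stands at 4.9 kcal/mol and the methoxymethyl member's at 12.4 kcal/mol in the zero-point-corrected energy: the nitro member has the lower one, by 7.5 kcal/mol.

With the change of the kind of energy the nitro member's barrier moves by -0.1 kcal/mol and the methoxymethyl member's by +0.1 kcal/mol; with its sign, as the methoxymethyl member's barrier less the nitro member's, the gap reads +7.3 kcal/mol and then +7.5 kcal/mol: a move of 0.2 kcal/mol.

With 171 pairs of 150 reactions of this class counted, the median size of a barrier's move is 0.2 kcal/mol, that of a gap's move 0.1 kcal/mol; 0.3 kcal/mol or less holds for eight of ten gaps; where the gap is called in electronic energy, in 104 pairs, the order holds in the zero-point-corrected energy in 100, turns in none and is too close to call in 4; this pair is among those counted.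

If a further pair of this class is in question, the gap in the zero-point-corrected energy is usually found within 0.3 kcal/mol of the gap in electronic energy; a single barrier is another matter: its median move, 0.2 kcal/mol, is at least twice the gap's, 0.1 kcal/mol; how true the harmonic treatment is lies outside these numbers.

This pair's own move of the gap, 0.2 kcal/mol, lies within the 0.3 kcal/mol of eight in ten; the nitro member has the lower barrier in electronic energy and in the zero-point-corrected energy alike: the order holds.

How often such an estimate holds was counted on some computed cases of the class; for further cases it may hold less often.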